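`CC/[N:1]=[C:9](\C)[N:4](C1CC1)[C:2](C)=O>>CC[N:1](/[C:9](C)=[N:4]/C1CC1)[C:2](C)=O`

`CC/[N:1]=[C:9](\C)[N:4](COC)[C:2](C)=O>>CC[N:1](/[C:9](C)=[N:4]/COC)[C:2](C)=O`

The two reactions drawn here belong to one class: read from left to right, each is a 1,3-shift of an acyl group between the two nitrogens of an amidine.

One group separates the two structures: the substituent on N4, a cyclopropyl group in the cyclopropyl member and a methoxymethyl group in the methoxymethyl member. The cyclopropyl group is a three-membered carbon ring joined through one ring carbon. The methoxymethyl group is joined through its methylene carbon, with an ether oxygen between that carbon and a terminal methyl group. The rest of the two reactants is identical. Each is an acylated amidine whose central carbon C9 carries a methyl group, a double bond to N1 and a single bond to N4. N1 carries an ethyl group, and N4 also bears an acetyl group through its carbonyl carbon C2. The same bonds change in both reactions. C2-N1 forms and C2-N4 breaks, so the acetyl group passes from N4 to N1. N4-C9 rises to a double bond, and C9-N1 drops to a single bond. The varied group stands directly on N4, an atom that loses a bond, and no bond within the group changes. Each product is again an amidine, with the ethyl and acetyl groups on N1 and the varied group on N4.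

Either member's barrier starts from the reactant at its lowest located minimum; one set of geometries, from B3LYP-D3(BJ)/def2-SVP, serves both kinds of energy, and the harmonic frequencies come from there too; every barrier below is computed at B3LYP-D3(BJ)/def2-SVP in the gas phase; at 1.0 kcal/mol or less a gap counts as too close to call; the zero-point-corrected energy is the electronic energy plus the zero-point energy of the harmonic vibrations. In electronic energy the barrier is 29.9 kcal/mol for the cyclopropyl member and 31.8 kcal/mol for the methoxymethyl member; the cyclopropyl member's is the lower by 1.9 kcal/mol. The barriers in the zero-point-corrected energy are 28.5 kcal/mol for the cyclopropyl member and 29.9 kcal/mol for the methoxymethyl member; the gap is 1.4 kcal/mol, and the lower barrier is the cyclopropyl member's. From electronic energy to the zero-point-corrected energy the cyclopropyl member's barrier moves by -1.4 kcal/mol and the methoxymethyl member's by -1.9 kcal/mol; the gap, the methoxymethyl member's barrier less the cyclopropyl member's, goes from +1.9 kcal/mol to +1.4 kcal/mol: a move of 0.5 kcal/mol. With 71 pairs of 64 reactions of this class counted, a barrier's move has a median size of 1.7 kcal/mol, a gap's move one of 0.3 kcal/mol, and eight of ten gaps move by no more than 0.5 kcal/mol; where the gap is called in electronic energy, in 50 pairs, the order holds in the zero-point-corrected energy in 50, turns in none and is too close to call in none; the count holds this pair too. When a further pair of the class is taken up, the gap in the zero-point-corrected energy is usually found within 0.5 kcal/mol of the gap in electronic energy; the barriers themselves move at least twice as far: 1.7 kcal/mol in the median against 0.3 kcal/mol; the 0.5 kcal/mol comes from the spread of the gaps' moves and holds nothing of the error of the harmonic treatment. For this pair the gap's move is 0.5 kcal/mol: within the 0.5 kcal/mol of eight in ten; the order of the two holds, with the cyclopropyl member the lower in electronic energy as in the zero-point-corrected energy.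

How often such an estimate holds was counted on some computed cases of the class; for further cases it may hold less often.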